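For the step `c1ccccc1[C@@H]1[N:5](C)[C@@H](CC1)c1cc(no1)C.CNC([CH2:3][Cl:2])=O>>CNC(=O)[CH2:3][N@+:5]1(C)[C@@H](c2ccccc2)CC[C@H]1c1cc(C)no1.[Cl-:2]`, which bonds change, what does the transition state look like, and how high is the barrier?

The structures as drawn come first. N5 sits in a saturated ring and bears a methyl group. Its two ring neighbours are carbons, one bearing a phenyl group and the other an isoxazole ring with a methyl group of its own. C3 is a methylene carbon that bears Cl2 and is joined to the carbonyl carbon of a methylamide group. Two bonds change: N5-C3 forms and C3-Cl2 breaks. In the product N5 bears four carbons and a formal positive charge, and Cl2 stands alone as chloride.

In kind, the step is a halide displacement at carbon by a tertiary amine.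

From the structures alone, the forecaster reasoned that separating charge from two neutral partners should be costly. The forecaster thought that the carbonyl group next to C3 should ease the attack, and that the amide hydrogen should help by leaning toward Cl2. The forecaster argued that the isoxazole ring should weaken N5 as a nucleophile, and that the substituted ring carbons flanking N5 should hinder it. For the geometry, C3-Cl2 was expected to be considerably stretched at the transition state, because the transition state should lie late and the amide hydrogen should pull on chloride. The forecaster expected N5-C3 to be well above its final length, and it expected the groups around N5 to lengthen that distance slightly.

Now the geometry. The reactant side shows a C3-Cl2 distance of 1.79 Å at the start of the path. The saddle point has lengths of 2.02 Å for N5-C3 and 2.32 Å for C3-Cl2 at the transition state, with N5-C3-Cl2 at 169° in the transition state. The product side carries an N5-C3 distance of 1.50 Å at the product end of the path.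

On the forming bond, the blind guess of 2.05 Å for N5-C3 at the transition state lay 0.03 Å too long. The forecast of 2.35 Å for C3-Cl2 proved 0.03 Å too long.

How far has each bond changed at the transition state? Wiberg bond orders and charges stem from GFN2-xTB. The calculation assigns an N5-C3 bond order of 0.36 at the saddle and a C3-Cl2 bond order of 0.50.

Which partner gives up electrons? The substrate has given up charge at the saddle point, and the chloroacetamide has taken up charge at the transition state.

The last question is the height of the barrier. The energies and coordinates were produced by the neural network potential OrbMol v2. The zero is the complex of both partners, in gas-phase electronic energy, where nothing else is named. This step has a barrier that comes to 28.2 kcal/mol. The blind forecast of 25.0 kcal/mol for the barrier lay 3.2 kcal/mol too low. The path was traced from one initial conformer. The potential was fitted to ωB97M-V in def2-TZVPD.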